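Two thioketones sit on the page: `O=CC1(C=O)CC(=S)C1`, the formyl member, with two formyl groups, and `S=C1CC(Br)(Br)C1`, the bromo member, with two bromines. Both meet the same peracid, `CC(C)C(=O)OO`. Each thioketone is a four-membered ring. The two groups share one ring carbon, across the ring from the carbon that bears the sulfur. The formyl member reacts as `O=CC1(C=O)CC(=[S:3])C1.CC(C)[C:9](=[O:6])[O:8][OH:7]>>O=CC1(C=O)CC(=[S:3]=[O:7])C1.CC(C)[C:9]([OH:6])=[O:8]`, and the bromo member reacts in the same way. As drawn, S3 takes O7 from the peracid, and H7 moves from O7 to O6, the carbonyl oxygen on C9. S3-O7 and H7-O6 form; O7-H7 and O7-O8 break. The groups that differ stand further off: they are on no atom that gains or loses a bond, and on no atom next to one.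

The forecaster reasoned that the barrier should depend on how much electron density the sulfur lone pairs keep. It thought a four-membered ring would bring the substituted carbon close to the thiocarbonyl carbon, so that field effects would be felt more strongly. The forecaster judged two bromines to be the heavier inductive drain on the ring. It expected the formyl groups to pull more mildly through the ring bonds, and it expected their dipoles to be able to rotate away from positive charge on sulfur. It expected the polarizability of bromine to give back less than the inductive penalty. The forecaster concluded that the formyl member should have the more nucleophilic sulfur and the lower barrier. The forecaster judged that the distance from the reacting sulfur should limit the gap between the two members.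

Unless the sentence names something else, read every energy as electronic energy at ωB97M-V/def2-TZVP on geometries from B3LYP-D3(BJ)/def2-SVP in the gas phase and every barrier as measured from the separated molecules. The blind forecast that the formyl member would have the lower barrier holds: the barrier in electronic energy above the separated molecules at ωB97M-V/def2-TZVP//B3LYP-D3(BJ)/def2-SVP in the gas phase for the formyl member, 17.6 kcal/mol, is lower than that for the bromo member, 18.9 kcal/mol. The gap comes next: the barrier in electronic energy above the separated molecules at ωB97M-V/def2-TZVP//B3LYP-D3(BJ)/def2-SVP in the gas phase of the bromo member lies 1.3 kcal/mol above that of the formyl member. The blind forecast of 1.5 kcal/mol for the gap by which the formyl member would lie below the other, both barriers taken in electronic energy above the separated molecules at ωB97M-V/def2-TZVP//B3LYP-D3(BJ)/def2-SVP in the gas phase, came out 0.2 kcal/mol too large, which counts as a hit.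

Now the transition states themselves. The bond orders are of Wiberg's kind, in the IAO basis, at B3LYP-D3(BJ)/def2-SVP. Bond by bond, the two members are about the same in the mean share of their change in bond order that the four forming and breaking bonds have made, the share of its change in bond order that S3-O7 has made, the share of its change in bond order that H7-O6 has made, the share of its change in bond order that O7-H7 has made and the share of its change in bond order that O7-O8 has made, all at the transition state. Start at the sulfur, the atom closest to the change: S3-O7 is further along than O7-H7 at the transition state of the formyl member, and at the transition state of the bromo member, O7-H7 is less advanced than S3-O7. Then comes the peroxide bond: at the transition state of the formyl member, O7-O8 is further along than O7-H7, and at the transition state of the bromo member, O7-O8 is further along than O7-H7. Set beside the bond that the moving hydrogen makes, O7-O8 is further along than H7-O6 at the transition state of the formyl member, and at the transition state of the bromo member, O7-O8 is further along than H7-O6. On how evenly the four bonds change, the synchronicity at the transition state of the bromo member, 0.68, is larger than that at the transition state of the formyl member, 0.61. As for the place on the path, the transition state is early in both members. At the end of the step, the reaction energy in electronic energy between the separate, relaxed molecules of the two sides at ωB97M-V/def2-TZVP//B3LYP-D3(BJ)/def2-SVP in the gas phase for the formyl member, -45.6 kcal/mol, and that for the bromo member, -45.5 kcal/mol, are about the same. One further pair of barriers stands beside these: the barrier in electronic energy above the separated molecules at B3LYP-D3(BJ)/def2-SVP in the gas phase for the formyl member, 5.2 kcal/mol, is lower than that for the bromo member, 8.0 kcal/mol.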